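`C[Se@:3](=[O:8])[CH2:6][CH2:5]c1ccncc1`

On the board we have H5-O8 to make, and H5-C5 and C6-Se3 to break, in the step `C[Se@:3](=[O:8])[CH2:6][CH2:5]c1ccncc1>>C[Se:3][OH:8].c1cc([CH:5]=[CH2:6])ccn1`. As drawn, from left to right, this step is a selenoxide syn elimination.

We begin by reading the left side of the board. The reactant is `C[Se@:3](=[O:8])[CH2:6][CH2:5]c1ccncc1`. Se3 carries a methyl group, a double bond to the oxygen O8 and a single bond to C6. C6 is a methylene carbon joined to C5, and C5 carries H5 and a six-membered ring with one nitrogen atom in it, attached at the ring position across from that nitrogen.

Now we read the right side. One product is `C[Se:3][OH:8]`: Se3 keeps its methyl group and O8, and O8 now carries the former H5. The other product is `c1cc([CH:5]=[CH2:6])ccn1`. C5-C6 rises to a double bond, and the ring stays on C5; in the first product, Se3-O8 drops to a single bond. So H5 travels from C5 to O8, and C6 leaves Se3. Both sides hold the same atoms, and nothing else enters the step. The drawing leaves open how high the path climbs and how these changes are spaced along it, so we go through it slowly.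

We fix our terms at this point: the level is B3LYP-D3(BJ)/def2-SVP in the gas phase and the energies are given in electronic energy, unless something else is named; a barrier is counted from the minimum at the reactant end of the path. By bond order is meant the Wiberg bond order in the IAO basis, by charge the IAO charge.

We keep our eyes on H5-C5, H5-O8 and C6-Se3 as we move along. 25% into the stretch of the path in which the bonds change, the electronic energy at B3LYP-D3(BJ)/def2-SVP in the gas phase stands at 12.5 kcal/mol above the minimum at the reactant end of the path; H5-O8 is 1.61 Å long (bond order 0.15), H5-C5 is 1.14 Å long (0.75), C6-Se3 is 2.27 Å long (0.71).

Where does the transition state lie along this stretch? The transition state comes at 38% of the stretch of the path in which the bonds change. At the transition state the calculation gives a barrier in electronic energy above the minimum at the reactant end of the path at B3LYP-D3(BJ)/def2-SVP in the gas phase that comes to 17.3 kcal/mol. Right beside it we write a barrier in electronic energy above the minimum at the reactant end of the path at ωB97M-V/def2-TZVP//B3LYP-D3(BJ)/def2-SVP in the gas phase that comes to 23.3 kcal/mol.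

How far have the bond changes come there on average? Judged by how far the bond changes have come at the transition state, 45% on average (under 40% early, over 60% late), the transition state is central; the per cent of the stretch says where it lies on the way, which is another measure.

Do H5-C5 and H5-O8 change together or one after the other? Along the path H5-C5 and H5-O8 change together. And how do these two stand at the transition state? At the transition state, H5-C5 and H5-O8 are about equally far along. How does H5-C5 stand against C6-Se3 at that same point? H5-C5 is further along than C6-Se3 at the transition state. Where along the stretch is C6-Se3 half changed? C6-Se3 is half changed at 44% of the stretch of the path in which the bonds change. The path has a single stage.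

We turn now to O8, the atom that carries H5 in `C[Se:3][OH:8]`, and to C6 on Se3. 50% into the stretch of the path in which the bonds change, the electronic energy at B3LYP-D3(BJ)/def2-SVP in the gas phase stands at 10.5 kcal/mol above the minimum at the reactant end of the path; H5-O8 is 1.02 Å long (bond order 0.72), H5-C5 is 1.71 Å long (0.14), C6-Se3 is 2.41 Å long (0.35).

At 50% of that stretch the path is not yet at its end: the energy there lies 16.5 kcal/mol above the minimum at the product end of the path. Overall the calculation has a -6.0 kcal/mol reaction energy in electronic energy between the minima at the two ends of the path at B3LYP-D3(BJ)/def2-SVP in the gas phase.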